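How high is the barrier of this step, and how far does that number differ from one level of theory to another?

Let us start with what the drawing shows: `CCC/[C:6](C)=[S+:7]/[O-:5].FC(F)C[C:4]#[CH:2]>>CCC[C@:6]1(C)[S:7][O:5][C:4](CC(F)F)=[CH:2]1`. On the left, C6 carries a methyl group and a propyl chain and is doubly bonded to S7. S7 bears a formal positive charge and holds O5, which bears a formal negative charge. The partner is a terminal alkyne: C2 carries a hydrogen, and C4 carries a difluoroethyl group. On the right stands a ring of five atoms as drawn: C6, S7, O5, C4 and C2. Two bonds form, C6-C2 and O5-C4. C6-S7 drops to a single bond, and C2-C4, a triple bond on the left, is a double bond in the ring.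

As drawn, from left to right, this step is a 1,3-dipolar cycloaddition of a sulfine (a thiocarbonyl oxide) to an alkyne. This sulfine has two forms, and this step starts from the one with the larger group on carbon across from the oxygen; its barrier and reaction energy count from that form alone.

That leaves two open questions. How high is the saddle point between these two sides, and how much energy separates the sides themselves? The saddle point and the minima on both sides were optimised at B3LYP-D3(BJ)/def2-SVP in the gas phase, and every other level here is a single point on those geometries. Energies are given in electronic energy at B3LYP-D3(BJ)/def2-SVP in the gas phase and a barrier is counted from the separated molecules, unless something else is named. The step has a barrier that comes to 11.3 kcal/mol in electronic energy above the separated molecules at B3LYP-D3(BJ)/def2-SVP in the gas phase. For the overall change, the calculation finds a reaction energy of -62.5 kcal/mol in electronic energy between the separate, relaxed molecules of the two sides at B3LYP-D3(BJ)/def2-SVP in the gas phase.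

Now keep those geometries and change the level. What does each other level give for this saddle point, and by how much does it differ from the number we just saw?

With the first of them, the step shows a barrier that comes to 19.1 kcal/mol in electronic energy above the separated molecules at B3LYP/6-31G(d)//B3LYP-D3(BJ)/def2-SVP in the gas phase. Going from B3LYP-D3(BJ)/def2-SVP to B3LYP/6-31G(d)//B3LYP-D3(BJ)/def2-SVP, in electronic energy in the gas phase, raises the barrier, counted from the separated molecules, by 7.8 kcal/mol. The overall change then comes out as a reaction energy of -53.8 kcal/mol in electronic energy between the separate, relaxed molecules of the two sides at B3LYP/6-31G(d)//B3LYP-D3(BJ)/def2-SVP in the gas phase.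

The second gives the step a barrier that comes to 16.4 kcal/mol in electronic energy above the separated molecules at M06-2X/6-311+G(d,p)//B3LYP-D3(BJ)/def2-SVP in the gas phase. Going from B3LYP-D3(BJ)/def2-SVP to M06-2X/6-311+G(d,p)//B3LYP-D3(BJ)/def2-SVP, in electronic energy in the gas phase, raises the barrier, counted from the separated molecules, by 5.1 kcal/mol. For the overall change, the same single points yield a reaction energy of -59.4 kcal/mol in electronic energy between the separate, relaxed molecules of the two sides at M06-2X/6-311+G(d,p)//B3LYP-D3(BJ)/def2-SVP in the gas phase. Outside that comparison, ωB97M-V/def2-TZVP, which benchmarks usually find more accurate, gives this step a barrier of 21.7 kcal/mol and a reaction energy of -50.8 kcal/mol on the same geometries.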